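The ring of reacting atoms at the saddle point has five members, and the reaction as drawn names them: `COc1ccc(/[C:1](C)=[S+:2]/[O-:5])cc1.FC(F)(F)[C:9]#[CH:7]>>COc1ccc([C@:1]2(C)[S:2][O:5][CH:7]=[C:9]2C(F)(F)F)cc1`. Reading the labels round it gives C1, S2, O5, C7 and C9, with C9 joined back to C1.

What does each partner bring to that ring? The left-hand partner brings three atoms in a row: C1 is drawn double-bonded to S2, and S2 is singly bonded to O5, with a formal positive charge on S2 and a formal negative charge on O5. C1 also carries a methyl group and a phenyl ring with a methoxy group para to C1. The right-hand partner brings two atoms, those of the triple bond C9-C7: C9 carries the trifluoromethyl group, and C7 is the terminal carbon with its hydrogen.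

Which end meets which? The labels of the product settle it: C1 joins C9, the carbon with the trifluoromethyl group, and O5 joins C7, the carbon with the hydrogen. C1-C9 and O5-C7 are the two new bonds, and both form in the same step.

What becomes of the multiple bonds of the partners? C1-S2 drops to a single bond, and C9-C7 drops to a double bond. S2 and O5 carry no formal charge in the product as drawn.

What does the product look like? It is drawn as a ring of five atoms, in which S2 is bonded to C1 and to O5, and O5 to C7. C7 and C9 share the double bond of the ring, C9 keeps the trifluoromethyl group and C7 its hydrogen. C1 now bears four different groups: the phenyl ring, the methyl group, S2 and C9.

Energies are electronic, at B3LYP-D3(BJ)/def2-SVP; the barrier is counted from the complex of the two partners; each number in a solvent rests on single points at the gas-phase geometries and is set against the gas phase; 0.5 kcal/mol or less counts as about the same. For this ring closure the calculation gives a barrier of 15.7 kcal/mol in the gas phase.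

Acetonitrile raises the barrier by 0.6 kcal/mol in the conductor-like model and raises it by 0.1 kcal/mol in SMD: the second counts as about the same as in the gas phase. Toluene raises the barrier by 0.3 kcal/mol in the conductor-like model and raises it by 0.1 kcal/mol in SMD: both count as about the same as in the gas phase. In the conductor-like model the barrier comes out about the same in acetonitrile and in toluene: 0.3 kcal/mol apart.

Charges are IAO charges. The labelled atoms are the carbon C1, the sulfur S2 and the oxygen O5 on one side and the alkyne carbons C9 and C7 on the other; at them the bonds C1-C9 and O5-C7 form, C1-S2 drops to a single bond, and C9-C7 drops to a double bond. Signs aside, the labelled atoms bear 0.38 e less charge at the transition state than at the reactant end of the path. Of every 100 steps computed alike whose labelled atoms bear over 0.10 e less charge, signs aside, at the transition state, acetonitrile in the conductor-like model lowers the barrier in 31, leaves it about the same in 36 and raises it in 33: this step is one of the 33 with the higher barrier; in SMD acetonitrile leaves this step's barrier about the same. Oxidised sulfur needs a larger basis than def2-SVP. With the geometries unchanged, a better level, ωB97M-V/def2-TZVP, gives this step a gas-phase barrier of 23.0 kcal/mol.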